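I have one reaction in front of me: `N/[N:7]=[CH:3]\[C:8](N)=[C:4](/N)O>>N[N:7]1[CH:3]=[C:8](N)[C:4]1(N)O`. The forecaster thought of a ring closure at once. It reasoned that N7 would swing onto C4, the far end of the chain N7, C3, C8, C4.

I read the same structures and commit to what they show. N7 carries an amino group and a double bond to C3. C3 is joined to C8. C8 carries an amino group and a double bond to C4. C4 carries an amino group and a hydroxyl group. The product as drawn has a four-membered ring made of N7, C3, C8 and C4. So the bookkeeping is clear. C4-N7 forms. C4-C8 drops to a single bond. C8-C3 rises to a double bond. C3-N7 drops to a single bond. No bond breaks. I settle that before going on.

Next comes the forecaster's estimate of the cost. The forecaster reasoned that a closure of this kind would be costly by nature. It argued that the ends of the chain would have to twist and give up the conjugation of the open form. It thought the four-membered ring would add its own cost. The forecaster judged that a tetrahedral C4 bearing an amino group and a hydroxyl group would add a further penalty. The barrier should then reflect the ring plus the lost conjugation.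

Then the forecaster turned to the look of the transition state. Because the product would be a less conjugated ring, the forecaster expected a transition state resembling that product. The forecaster pictured C4 already pyramidal and the new bond close to finished. It concluded that the saddle point should be late. The forecaster expected the forming bond to be short, past any loose approach.

Now I leave the forecast and go to the calculation, one item at a time. I begin with the saddle point itself, which has a single imaginary frequency of 527i cm-1. The first thing I want there is the new bond. The optimised structure has a C4-N7 distance of 2.21 Å at the transition state. The forecast of 2.00 Å for C4-N7 was 0.21 Å too short. The finished ring has a C4-N7 distance of 1.54 Å at the product end of the path.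

How far have the bonds come? The bond orders are of Wiberg's kind, in the IAO basis and the charges are IAO charges, at B3LYP-D3(BJ)/def2-SVP. C4-N7 stands at 44% of its change in bond order at the transition state. For the new bond itself I read a C4-N7 bond order of 0.41. Along the chain the saddle point shows a C4-C8 bond order of 1.12 and a C8-C3 bond order of 1.54. The link to the nitrogen shows a C3-N7 bond order of 1.28. As to the position on the path, the blind forecast that the transition state would be late does not hold: the saddle point is central. Along the path the bonds change in one stage.

I stay with the two atoms of the new bond for a moment. The calculation assigns a charge of 0.24 e on C4 at the reactant end of the path and a charge of 0.32 e on C4 at the transition state. At the nitrogen end I see a charge of -0.19 e on N7 at the reactant end of the path and a charge of -0.29 e on N7 at the transition state.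

Only now do I turn to the energies. The level is ωB97M-V/def2-TZVP//B3LYP-D3(BJ)/def2-SVP in the gas phase and the energies are given in electronic energy, unless something else is named; a barrier is counted from the minimum at the reactant end of the path. The closure carries an 18.4 kcal/mol reaction energy in electronic energy between the minima at the two ends of the path at ωB97M-V/def2-TZVP//B3LYP-D3(BJ)/def2-SVP in the gas phase. How high is the pass on the way there? On the geometries optimised at B3LYP-D3(BJ)/def2-SVP, the saddle point's and those of the minima on both sides, the barrier in electronic energy above the minimum at the reactant end of the path in the gas phase comes to 62.8 kcal/mol at B3LYP-D3(BJ)/def2-SVP, 64.9 kcal/mol at M06-2X/def2-TZVP and 61.9 kcal/mol at ωB97M-V/def2-TZVP. The blind forecast of 36.0 kcal/mol for the barrier in electronic energy above the minimum at the reactant end of the path at ωB97M-V/def2-TZVP//B3LYP-D3(BJ)/def2-SVP in the gas phase was 25.9 kcal/mol too low.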